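`N#CC/[CH:2]=[CH:4]/[CH2:5][B:9](Cl)Cl`

Read the drawing and trust nothing else yet. In the reactant, C5 is a methylene carbon bonded to boron, B9, and B9 carries two chlorines. C5 is joined to C4, and C4 is joined by a double bond to C2. C2 holds a hydrogen and a methylene that ends in the cyano group. C4 holds a hydrogen and stands in the middle, between C2 and C5. With every reacting atom labelled, the change reads `N#CC/[CH:2]=[CH:4]/[CH2:5][B:9](Cl)Cl>>N#CC[C@H:2]([CH:4]=[CH2:5])[B:9](Cl)Cl`.

As drawn, from left to right, this step is a 1,3-borotropic shift of an allylboron compound.

Compare the two sides atom by atom. On the right, B9 is bonded to C2, and C2 carries B9, the methylene with its cyano group, C4 and a hydrogen. C5 has become a terminal methylene, with a double bond to C4. So B9-C2 forms and B9-C5 breaks. C4-C2 drops to a single bond, and C5-C4 rises to a double bond. Only one carbon, C4, lies between C5 and C2, and B9 moves from one end of this three-carbon unit to the other. The two chlorines on B9 and the cyano group stand the same on both sides. C2 is a stereocentre on the right, and the left side has no stereocentre at that carbon. The drawing gives the two ends and no distance or energy between them; those have to come from the calculation.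

Terms come next. The setting, unless another is named: electronic energy, B3LYP-D3(BJ)/def2-SVP, the gas phase, with a barrier measured from the minimum at the reactant end of the path. By bond order is meant the Wiberg bond order in the IAO basis, by charge the IAO charge.

Now the path, with B9 as the atom to watch: how far does it stand from C2, and how long is B9-C5? 25% of the way along the stretch of the path in which the bonds change, the electronic energy at B3LYP-D3(BJ)/def2-SVP in the gas phase lies 15.3 kcal/mol above the minimum at the reactant end of the path; B9-C2 measures 2.43 Å (bond order 0.16), B9-C5 measures 1.58 Å (0.93).

Where on this path does the transition state lie? The transition state is reached at 60% of the stretch of the path in which the bonds change.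

What do B9-C2 and B9-C5 measure at that place? 60% of the way along the stretch of the path in which the bonds change, the electronic energy at B3LYP-D3(BJ)/def2-SVP in the gas phase lies 24.5 kcal/mol above the minimum at the reactant end of the path; B9-C2 measures 1.79 Å (bond order 0.60), B9-C5 measures 1.80 Å (0.60). The point at 60% of that stretch is not the path's end: its energy stands 22.6 kcal/mol above the minimum at the product end of the path. The calculation gives a reaction energy of 1.9 kcal/mol between the minima at the two ends of the path, in electronic energy at B3LYP-D3(BJ)/def2-SVP in the gas phase.

How far, on average, have B9-C2 and B9-C5 changed at the transition state? At the transition state the two forming and breaking bonds stand, on average, at 51% of their change in bond order; under 40% counts as early and over 60% as late, so it is central; the per cent of the stretch measures something else, the place on the way.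

And the climb itself: how high is it from the reactant end? The calculation finds a barrier that comes to 24.5 kcal/mol above the minimum at the reactant end of the path, in electronic energy at B3LYP-D3(BJ)/def2-SVP in the gas phase. Beside it stands a barrier that comes to 22.0 kcal/mol above the minimum at the reactant end of the path, in electronic energy at ωB97M-V/def2-TZVP//B3LYP-D3(BJ)/def2-SVP in the gas phase.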